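Looking at `C[c:4]1[c:2](O)[n:8][nH][c:6]1C`, the forecaster thought at once of a flat five-membered ring that would have to give up its cyclic delocalization. Let us put the product next to it on the board: `C[C:4]1=[C:2](O)[N:8]2N[C:6]21C`. What the drawings tell us is plain enough. C6 and N8 are not bonded in the reactant; they stand across the ring from one another, with the nitrogen that carries hydrogen between them. In the product the C6-N8 bond forms, and with it a ring of three atoms closes: C6, N8 and that nitrogen. The other side of the new bond is a ring of four atoms, made of C4, C2, N8 and C6. C6 ends with four single bonds, to its methyl group, to C4 and to both nitrogens. The hydroxyl group stays on C2, and the only double bond left in the drawing lies between C2 and C4.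

The forecaster reasoned that everything in this change would cost energy. It reasoned that the delocalized ring would be lost completely and that two small fused rings would have to be built in its place. The forecaster judged that the methyl groups and the hydroxyl group would give back only a small share of that cost. It reasoned that the barrier would pay for making C6 pyramidal and for bending the ring until the two atoms meet. The forecaster held that a closure with such an energy balance should have a transition state like the product. It therefore expected a very high barrier, a short forming bond at the saddle point and a late position on the path.

Now we turn to the calculation, geometry before energy. For the course of the path, the path runs in one stage, and the saddle point carries a single imaginary frequency of 823i cm-1. For the new bond the calculation gives a C6-N8 distance of 1.88 Å at the transition state, against a C6-N8 distance of 1.47 Å at the product end of the path. A word on conventions, which we need from here on: bond orders are Wiberg bond orders in the IAO basis and charges are IAO charges, at B3LYP-D3(BJ)/def2-SVP. At the saddle point we find C6-N8 with a bond order of 0.45 at the transition state, and C6-N8 has covered 38% of the way to its product bond order. Around the ring the calculation gives C6-C4 with a bond order of 1.01, C2-C4 with a bond order of 1.49 and C2-N8 with a bond order of 1.13. The charges on the two joining atoms are worth writing down as well. On the carbon the calculation gives 0.07 e on C6 at the reactant end of the path and 0.34 e on C6 at the transition state. On the nitrogen it gives -0.32 e on N8 at the reactant end of the path and -0.44 e on N8 at the transition state.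

How high is the climb? For the energies, barriers are counted from the minimum at the reactant end of the path; unless something else is named they are given in electronic energy, in the gas phase, at ωB97M-V/def2-TZVP//B3LYP-D3(BJ)/def2-SVP. According to the calculation, the same saddle point gives a barrier in electronic energy above the minimum at the reactant end of the path in the gas phase of 101.8 kcal/mol at B3LYP-D3(BJ)/def2-SVP, 98.7 kcal/mol at M06-2X/def2-TZVP and 96.6 kcal/mol at ωB97M-V/def2-TZVP. For the whole step it gives a reaction energy of 74.5 kcal/mol in electronic energy between the minima at the two ends of the path at ωB97M-V/def2-TZVP//B3LYP-D3(BJ)/def2-SVP in the gas phase.

That leaves us the guesses, one at a time. On the height: the blind forecast of 72.0 kcal/mol for the barrier in electronic energy above the minimum at the reactant end of the path at ωB97M-V/def2-TZVP//B3LYP-D3(BJ)/def2-SVP in the gas phase came out 24.6 kcal/mol too low. On the new bond: the blind forecast of 1.85 Å for C6-N8 at the transition state came out 0.03 Å too short, which counts as a hit. On where the saddle point lies along the path: the blind forecast that the transition state would be late does not hold: the transition state is early.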